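The forecaster's first thought on seeing the two structures was that the pair should be read around one carbon, the one that bears oxygen and sulfur in both. The pair is `CC(=O)c1ccc(S[C:6]([O:1][CH2:2][CH:5]=[CH2:8])=[S:9])cc1>>CC(=O)c1ccc(S[C:6](=[O:1])[S:9][CH2:8][CH:5]=[CH2:2])cc1`. As drawn, from left to right, this step is a concerted [3,3] rearrangement of an O-allylic thiono compound to the S-allylic thiolo compound.

In the left-hand structure, C6 is double-bonded to S9 and singly bonded to O1, and it also carries the arylthio group with its para-acetyl ring. O1 holds the allyl chain through C2, and the double bond of that chain lies between C5 and C8. In the right-hand structure, C6 is double-bonded to O1 and singly bonded to S9. S9 now holds the chain through C8, and the double bond of the chain lies between C2 and C5. The new bond S9-C8 forms and O1-C2 breaks. The aryl ring and its acetyl group are drawn alike on both sides. The reacting atoms O1, C2, C5, C8, S9 and C6 make up a ring of six atoms at the transition state. That ring is a boat: its atoms lie roughly as in the boat form of cyclohexane, not as in its chair form.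

From the structures, the forecaster reasoned that the step would trade a weak carbon-sulfur double bond for a strong carbon-oxygen double bond. That exchange should make the step strongly exothermic. The forecaster concluded that the transition state should be early. The forecaster thought that the boat arrangement should suffer from eclipsing. It judged that a chair arrangement would be the cheaper one. The barrier was expected to carry that boat penalty on top of what a thermally accessible rearrangement would need. The forecaster reasoned that soft, polarizable sulfur should form its bond at long range. The forming S9-C8 bond was expected to stay long at the transition state. The breaking O1-C2 bond should be stretched at that point.

The calculation takes up these questions one at a time, beginning with the energy. What follows is electronic energy at ωB97M-V/def2-TZVP on geometries from B3LYP-D3(BJ)/def2-SVP in the gas phase wherever nothing else is named, with each barrier counted from the reactant at its lowest located minimum. For the step as a whole, the calculation reports a reaction energy in electronic energy between the separate, relaxed molecules of the two sides at ωB97M-V/def2-TZVP//B3LYP-D3(BJ)/def2-SVP in the gas phase that comes to -13.5 kcal/mol. For the climb to the saddle point, it gives a barrier of 31.3 kcal/mol in electronic energy above the reactant at its lowest located minimum at ωB97M-V/def2-TZVP//B3LYP-D3(BJ)/def2-SVP in the gas phase. The blind forecast of 29.0 kcal/mol for the barrier in electronic energy above the reactant at its lowest located minimum at ωB97M-V/def2-TZVP//B3LYP-D3(BJ)/def2-SVP in the gas phase was 2.3 kcal/mol too low.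

The geometry comes next. On the oxygen side of the ring, the optimised structures have an O1-C2 distance of 1.45 Å at the reactant end of the path and an O1-C2 distance of 1.90 Å at the transition state. The forecast of 2.02 Å for O1-C2 was 0.12 Å too long, which counts as a hit. Turning to sulfur, the new bond has an S9-C8 distance of 1.85 Å at the product end of the path, whereas the saddle point has an S9-C8 distance of 2.60 Å at the transition state. The forecast of 2.65 Å for S9-C8 was 0.05 Å too long, which counts as a hit.

A word on terms is needed for the electronic side of the picture: by bond order is meant the Wiberg bond order in the IAO basis, by charge the IAO charge, at B3LYP-D3(BJ)/def2-SVP. The two bonds that form and break show an O1-C2 bond order of 0.42 at the transition state and an S9-C8 bond order of 0.29. Around C6, the same structure has a C6-O1 bond order of 1.45 and an S9-C6 bond order of 1.40. Along the allyl chain, it has a C2-C5 bond order of 1.35 and a C5-C8 bond order of 1.56. Set against the two ends of the path, O1-C2 has made 52% of its change in bond order, and S9-C8 has made 30% of its change in bond order. O1-C2 is further along than S9-C8 at the transition state. On average the two forming and breaking bonds stand at 41% of their change in bond order at the transition state. The path runs in one stage. On the look of the saddle point, the blind forecast that the transition state would be early does not hold: this is a central transition state.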